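Let us put the step on the board: `FC(F)S[C:3]([O:2][CH2:9][CH:8]=[CH2:5])=[S:6]>>FC(F)S[C:3](=[O:2])[S:6][CH2:5][CH:8]=[CH2:9]`. C3 carries three heteroatoms: O2, S6 and the sulfur of the difluoromethylthio group, whose bond to C3 is drawn alike on both sides. O2 holds the allyl chain through its methylene end, C9. C8 stands in the middle of that chain, and C5 is its terminal alkene carbon. S6 is drawn double to C3.

Reading across the arrow, S6-C5 forms and O2-C9 breaks. In the drawing, C3-O2 rises to a double bond and S6-C3 drops to a single bond, while C9-C8 rises to a double bond and C8-C5 drops to a single bond.

The step drawn here, read from left to right, is a concerted [3,3] rearrangement of an O-allylic thiono compound to the S-allylic thiolo compound.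

So what do we ask? How long are the two key bonds at the saddle point, which of them moves first, and where does that point lie between the two ends? The reacting atoms form a ring of six atoms there, in a chair. The optimised structure has 2.71 Å for S6-C5 and 1.90 Å for O2-C9 at the transition state. The breaking bond starts from O2-C9 measuring 1.45 Å at the reactant end of the path, and the forming bond ends at S6-C5 measuring 1.85 Å at the product end of the path.

How far has each bond come? For this question, the charges are IAO charges and the bond orders are of Wiberg's kind, in the IAO basis, at B3LYP-D3(BJ)/def2-SVP. In the calculation, S6-C5 has made 24% of its change in bond order at the transition state, and O2-C9 has made 52% of its change in bond order. As for the sequence, along the path O2-C9 changes before S6-C5. What about the position of the saddle point? Here the transition state is early, and on average the two forming and breaking bonds stand at 38% of their change in bond order at the transition state. Does anything interrupt the path between the two ends? The calculation is plain on this: the path has a single stage.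

What becomes of the charge on the oxygen? O2 shows a charge of -0.30 e on O2 at the reactant end of the path and then a charge of -0.39 e on O2 at the transition state.

Now the energies. Before we write any down, read every energy as free energy (harmonic, 1 atm) at ωB97M-V/def2-TZVP on geometries from B3LYP-D3(BJ)/def2-SVP in the gas phase unless the sentence names something else, and every barrier as measured from the minimum at the reactant end of the path. How high is the saddle point? The calculation gives a 26.0 kcal/mol barrier above the minimum at the reactant end of the path, in free energy (harmonic, 1 atm) at ωB97M-V/def2-TZVP//B3LYP-D3(BJ)/def2-SVP in the gas phase. And where does the step end? It closes with a reaction energy between the minima at the two ends of the path, in free energy (harmonic, 1 atm) at ωB97M-V/def2-TZVP//B3LYP-D3(BJ)/def2-SVP in the gas phase that comes to -14.6 kcal/mol.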